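Two bonds have to break in `C[C:3]1=[C:7](c2ccco2)[CH2:6][S:9](=O)(=O)[CH2:1]1>>C[C:3]([C:7](c1ccco1)=[CH2:6])=[CH2:1].O=[S:9]=O`: C6-S9 and C1-S9. No atoms that start apart have to be joined, and what has to be made is a new arrangement of double bonds. C6-C7 rises to a double bond, C3-C1 rises to a double bond, and C7-C3 drops to a single bond. The reactant `C[C:3]1=[C:7](c2ccco2)[CH2:6][S:9](=O)(=O)[CH2:1]1` is a ring of five atoms, four carbons and one sulfur, read around as C3, C7, C6, S9, C1 and back to C3. C3 and C7 carry the ring's double bond. C3 bears a methyl group, and C7 bears a furan ring, joined through the furan carbon next to its oxygen. C6 and C1 are methylene groups, each bonded to S9, and S9 also carries two doubly bonded oxygens, so it starts with four neighbours. The two sides of the ring differ: C6 stands next to the furan-bearing C7, and C1 stands next to the methyl-bearing C3. S9 leaves as `O=S=O` with both oxygens still attached, bonded to two atoms in place of four. The carbons C1, C3, C7 and C6 stay linked in one chain and make up the open diene `[CH2:1]=[C:3](C)[C:7](=[CH2:6])c1ccco1`, whose two methylene ends are C1 and C6. Each end keeps its two hydrogens, the methyl group stays on C3, and the furan ring stays on C7. How high is the saddle point on the way from this ring to these two products?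

Each number in a solvent rests on single points at the gas-phase geometries, in electronic energy at B3LYP-D3(BJ)/def2-SVP, and is set against the gas phase; the barrier is counted from the minimum at the reactant end of the path; up to 0.5 kcal/mol counts as about the same. For this step the calculation finds a barrier of 22.1 kcal/mol in the gas phase. Both carbon-sulfur bonds of the ring break in this same step. In acetonitrile the conductor-like model raises the barrier by 0.5 kcal/mol and SMD raises it by 0.9 kcal/mol: the first counts as about the same as in the gas phase. In toluene the conductor-like model raises the barrier by 0.4 kcal/mol and SMD raises it by 0.7 kcal/mol: the first counts as about the same as in the gas phase. Between the two solvents in the conductor-like model the barrier differs by 0.1 kcal/mol, which counts as about the same. The charges are IAO charges. The labelled atoms are the four carbons C1, C3, C7 and C6 and the sulfur S9 of the drawn ring, where C6-S9 and C1-S9 break, C6-C7 and C3-C1 each rise to a double bond, and C7-C3 drops to a single bond. The labelled atoms bear 0.67 e less charge, whatever its sign, at the transition state than at the reactant end of the path. Of every 100 steps computed alike whose labelled atoms bear over 0.10 e less charge, signs aside, at the transition state, acetonitrile in the conductor-like model lowers the barrier in 31, leaves it about the same in 36 and raises it in 33: this step is one of the 36 with about the same barrier; in SMD acetonitrile raises this step's barrier. On the same geometries the more reliable ωB97M-V/def2-TZVP gives this step a gas-phase barrier of 37.3 kcal/mol.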